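On seeing `C=C(N)/C(C)=C/C(C)=O` beside `C=C(N)C(C)(C)C=C=O`, the forecaster thought of a shift of a methyl group along a chain of three carbon atoms. The labelled reaction is `C=C(N)/[C:8](C)=[CH:5]/[C:2](=O)[CH3:7]>>C=C(N)[C:8](C)([CH:5]=[C:2]=O)[CH3:7]`. The drawn structures show what must change. In the reactant the methyl carbon C7 is bonded to the carbonyl carbon C2, and C8 is joined to C5 by a double bond. In the product C7 sits on C8, which carries two methyl groups and the aminovinyl group. C7-C8 forms and C7-C2 breaks. C2-C5 rises to a double bond, and C8-C5 drops to a single bond. The four reacting atoms C7, C2, C5 and C8 make up a ring at the transition state.

The forecaster reasoned that the methyl carbon would bridge C2 and C8 and would be bound weakly to both. It reasoned that a saturated carbon should overlap poorly with two termini at once, so the barrier should be very large. The forecaster thought that the aminovinyl group on C8 could feed electron density into the receiving terminus, and it thought that the carbonyl oxygen could take up density as C2 turns into the ketene carbon. The forecaster expected these two effects to take something off the barrier while leaving the basic penalty in place. The forecaster judged that trading a conjugated enone for a ketene and a quaternary carbon should cost energy. The forecaster concluded that the transition state should be late, so the new bond to C8 was expected to be the shorter of the two stretched contacts.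

The saddle point and the energies are the RGD1 data set's: electronic energies at B3LYP-D3/TZVP in the gas phase, each side as the set optimised it. The set assigned the saddle point to this reaction with a trained classifier and reports no path followed from it at a DFT level. Bond orders (Wiberg, IAO basis) and IAO charges are ours, at B3LYP-D3(BJ)/def2-SVP on the set's geometries.

At the saddle point the methyl carbon is held between its two partners, and the calculation gives 2.31 Å for C7-C8 and 2.04 Å for C7-C2 at the transition state. The bond orders belonging to these contacts are a C7-C8 bond order of 0.34 and a C7-C2 bond order of 0.45. On how far each has changed: C7-C8 stands at 34% of its change in bond order, and C7-C2 stands at 55% of its change in bond order. For the pair as a whole, the two forming and breaking bonds have made 44% of their change in bond order on average. The two bonds of the carbon chain show a C2-C5 bond order of 1.48 and a C8-C5 bond order of 1.18. The charges on the bridging region are -0.54 e on C7, 0.37 e on C2 and 0.18 e on C8.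

With the geometry described, the energies come next. The calculation gives a barrier of 81.7 kcal/mol above the reactant. For the two sides it gives a reaction energy of 10.1 kcal/mol. The way back has a 71.6 kcal/mol reverse barrier above the product.

The verdicts are taken item by item. On the forming bond: the blind forecast of 2.05 Å for C7-C8 at the transition state came out 0.26 Å too short. On the breaking bond: the forecast of 2.15 Å for C7-C2 came out 0.11 Å too long, which counts as a hit. On the position of the saddle point: the blind forecast that the transition state would be late does not hold: the transition state is central. On the height of the climb: the blind forecast of 58.0 kcal/mol for the barrier came out 23.7 kcal/mol too low.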